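What is the barrier of the step `c1coc(C[C:4](=[O:2])[CH2:6][SiH3:3])n1>>c1coc(C[C:4]([O:2][SiH3:3])=[CH2:6])n1`, and what do its transition state and its changing bonds look like?

A forecaster answering this could see the structures, the bonds that change, the level and the medium, but it could see no number from the calculation. As drawn, from left to right, this step is a 1,3-shift of a silyl group from carbon to oxygen.

In the reactant, Si3 is bonded to C6, C6 to the carbonyl carbon C4, and C4 to O2 by a double bond. The other substituent on C4 is a methylene group joined to a five-membered ring that holds one oxygen and one nitrogen. On the way to the product, Si3-O2 forms and Si3-C6 breaks, C4-O2 drops to a single bond and C6-C4 rises to a double bond.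

The forecaster pictured a cyclic transition state closed through Si3, C6, C4 and O2, with silicon pentacoordinate. It reasoned that swapping a silicon-carbon bond for a much stronger silicon-oxygen bond would drive the shift. The forecaster thought that the ring, the partial loss of carbonyl pi bonding and the apical geometry at silicon would all cost energy. It reasoned that an unsubstituted silyl group would become hypervalent readily and would ease the barrier. The forecaster inferred a single value for the barrier in free energy from these costs. It expected Si3-C6 to be stretched well beyond its normal length at the transition state. It expected Si3-O2 to be substantially formed there and still longer than in the product. The forecaster reasoned that both bonds would be partly advanced to a similar degree. It judged that the tight ring would make the two partial bonds comparable and that the transition state would be central.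

The calculation locates a saddle point with a single imaginary frequency of 501i cm-1, and the path has a single stage. Start with the bond that breaks. The reactant has Si3-C6 at 1.90 Å at the reactant end of the path, and the saddle point has Si3-C6 at 2.26 Å at the transition state. The forecast of 2.25 Å for Si3-C6 came out 0.01 Å too short, which counts as a hit.

The silicon-oxygen contact is the other half of the shift. The optimised product carries Si3-O2 at 1.69 Å at the product end of the path, against Si3-O2 at 1.94 Å at the transition state. The forecast of 1.95 Å for Si3-O2 came out 0.01 Å too long, which counts as a hit.

In the motion across the saddle point, of the stretching of the two forming and breaking bonds in the imaginary mode, Si3-C6 makes up 66%.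

Next comes the bonding. By bond order is meant the Wiberg bond order in the IAO basis, by charge the IAO charge, at B3LYP-D3(BJ)/def2-SVP. The two bonds to silicon stand at an Si3-O2 bond order of 0.44 at the transition state and an Si3-C6 bond order of 0.41. Within the carbon and oxygen framework, the saddle point has a C6-C4 bond order of 1.38 and a C4-O2 bond order of 1.38. The two forming and breaking bonds have made 55% of their change in bond order on average, and the calculation reports a synchronicity of 1.00 at the transition state. The blind forecast that the transition state would be central holds: the transition state is central.

The charges are the next question. Silicon carries a charge of 0.64 e on Si3 at the reactant end of the path and a charge of 0.76 e on Si3 at the transition state. Oxygen carries a charge of -0.39 e on O2 at the reactant end of the path and a charge of -0.49 e on O2 at the transition state.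

What remains is the energy of the step. What follows is free energy (harmonic, 1 atm) at B3LYP-D3(BJ)/def2-TZVP on geometries from B3LYP-D3(BJ)/def2-SVP in the gas phase wherever nothing else is named, with each barrier counted from the minimum at the reactant end of the path. The step has a reaction energy in free energy (harmonic, 1 atm) between the minima at the two ends of the path at B3LYP-D3(BJ)/def2-TZVP//B3LYP-D3(BJ)/def2-SVP in the gas phase that comes to -8.1 kcal/mol.

The surroundings come next. Going from the gas phase to the SMD (solvation model based on density) continuum model of acetonitrile at B3LYP-D3(BJ)/def2-SVP, in electronic energy, moves the barrier, counted from the reactant at its lowest located minimum, by 0.0 kcal/mol, which counts as about the same. Going from the gas phase to the SMD (solvation model based on density) continuum model of toluene at B3LYP-D3(BJ)/def2-SVP, in electronic energy, moves the barrier, counted from the reactant at its lowest located minimum, by 0.4 kcal/mol, which counts as about the same.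

The height of the saddle point is the last item. Keeping the structures of the saddle point and of the minima on both sides as B3LYP-D3(BJ)/def2-SVP gave them, the barrier in free energy (harmonic, 1 atm) above the minimum at the reactant end of the path in the gas phase is 33.0 kcal/mol at B3LYP-D3(BJ)/def2-SVP, 31.5 kcal/mol at B3LYP/6-31G(d), 31.7 kcal/mol at M06-2X/6-31G(d), 31.6 kcal/mol at PBE0-D3(BJ)/def2-SVP and 30.0 kcal/mol at B3LYP-D3(BJ)/def2-TZVP. The blind forecast of 30.0 kcal/mol for the barrier in free energy (harmonic, 1 atm) above the minimum at the reactant end of the path at B3LYP-D3(BJ)/def2-TZVP//B3LYP-D3(BJ)/def2-SVP in the gas phase came out exactly right, which counts as a hit.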